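In the reaction `CC(C)(C)[C@H]1C[C@H:6]2[N:2]=[N:3][C@:1]1(C)[N:7]=[N:5]2>>CC(C)(C)[C@H]1C[CH:6]=[N:2][N:3]=[C:1]1C.[N:5]#[N:7]`, the reactant carries a methyl group on C1, and the neighbouring carbon of C1 bears a tert-butyl group and one hydrogen. C6 bears one hydrogen and a methylene neighbour, and this methylene carbon is bonded to the carbon with the tert-butyl group. C1 and C6 are joined by three links: the pair N3 and N2, which are doubly bonded to each other; the pair N7 and N5, which are doubly bonded to each other; and the chain of the two carbons just named. C1, C6 and the carbon with the tert-butyl group are drawn as stereocentres. The four nitrogen atoms carry no substituents. The C1-N7 bond breaks and the N5-C6 bond breaks, which releases N5 and N7 as dinitrogen, and N7-N5 rises to a triple bond. C1-N3 rises to a double bond at the carbon with the methyl group. C6-N2 rises to a double bond at the carbon with the hydrogen, and N2-N3 drops to a single bond. The organic product is a six-membered ring of four carbon atoms and two adjacent nitrogen atoms. A card (a summary in numbers, counted over reactions of one class) of this reaction's class rests on 30 reactions that we have computed ourselves; each is, as drawn, a retro-Diels-Alder loss of dinitrogen from the bridged adduct of an azine and an alkene or allene; all of them start from the adduct of 3-methyl-1,2,4,5-tetrazine, pyridazine or a 1,2,4-triazine, and a monosubstituted alkene, an (E)-1,2-disubstituted alkene, a 1,1-disubstituted alkene or a cyclopropene; in all they have 13 to 15 non-hydrogen atoms. At ωB97M-V/def2-TZVP//B3LYP-D3(BJ)/def2-SVP in the gas phase, all energies are electronic; a barrier counts from the minimum at the reactant end of the path. The card's barriers: median 10.2 kcal/mol; eight in ten from 9.3 kcal/mol to 12.6 kcal/mol. For a member left out, the estimate by the others' median lies 1.1 kcal/mol from its calculated barrier on the mean; it comes within two kcal/mol for 83% of the members. Left out in its turn, this reaction is given 10.2 kcal/mol. Computed, this reaction's barrier comes to 12.1 kcal/mol. The range of eight in ten of the card's barriers has this one inside it. By 1.9 kcal/mol the estimate is too low: a miss larger than the card's mean error, 1.1 kcal/mol. The card tells the two breaking bonds by their length: in each of its reactions the shorter one and the longer one; at the saddle point, for the shorter breaking bond (N5-C6 here) eight of ten of the card's reactions have 1.77 Å to 1.81 Å, the card estimates 1.80 Å, and the calculation gives 1.78 Å; for the longer breaking bond (C1-N7 here) eight of ten of the card's reactions have 1.83 Å to 1.88 Å, the card estimates 1.84 Å, and the calculation gives 1.85 Å.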